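`[CH2:9]=[N+:7]=[N-:8].COC(=O)[C:6](OC(C)=O)=[CH2:2]`

Let us draw the ring on the board before anything else. Going round it we have C9, N7, N8, C2 and C6, and back to C9: five reacting atoms, three from one partner and two from the other. The three-atom partner is `[CH2:9]=[N+:7]=[N-:8]`, with a methylene end at C9, a formally positive N7 in the middle and a formally negative N8 at the terminus. The two-atom partner is `COC(=O)[C:6](OC(C)=O)=[CH2:2]`, an alkene whose C2 is a plain methylene end, while C6 carries both the methyl ester group and the acetoxy group.

What has to happen is easy to read from the drawings. C9-C6 forms, and N8-C2 forms, and these two new bonds close the ring. Inside the alkene, C6-C2 drops to a single bond. In the other partner, C9-N7 drops to a single bond as well. What we end up with is `COC(=O)[C@@:6]1(OC(C)=O)[CH2:9][N:7]=[N:8][CH2:2]1`, a ring of three carbons and two nitrogens in which C6 has become a quaternary centre.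

Now the questions we cannot settle with a marker. The two ends of the alkene are dressed very differently, so do the two new bonds change together or one after the other? Where on the path does the transition state lie? How high is the climb, and where does the energy stand once the ring has closed?

Two conventions before we walk along the path. For the energies, unless something else is named, an energy here is an electronic energy at B3LYP-D3(BJ)/def2-SVP in the gas phase, and a barrier is counted from the complex of the two partners. For the bonding, the charges are IAO charges and the bond orders are of Wiberg's kind, in the IAO basis.

We start on the reactant side and look at the two gaps across the ring, carbon to carbon on one side and nitrogen to carbon on the other. In the calculation, 27% into the stretch of the path in which the bonds change, the electronic energy at B3LYP-D3(BJ)/def2-SVP in the gas phase stands at 14.0 kcal/mol above the complex of the two partners; C9-C6 is 2.46 Å long (bond order 0.14), N8-C2 is 2.37 Å long (0.16).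

Next we want the location of the saddle point. Along the computed path, the transition state comes at 45% of the stretch of the path in which the bonds change. At that spot we ask how the two new bonds compare, and N8-C2 and C9-C6 are about equally far along at the transition state.

Then the height. The top of the path corresponds to a barrier in electronic energy above the complex of the two partners at B3LYP-D3(BJ)/def2-SVP in the gas phase that comes to 17.6 kcal/mol. A single-point energy on the same geometries yields a barrier in electronic energy above the complex of the two partners at ωB97M-V/def2-TZVP//B3LYP-D3(BJ)/def2-SVP in the gas phase that comes to 18.2 kcal/mol.

Now we go to the product end and look again at the same two contacts, which by now are ring bonds of the drawn product. According to the calculation, 99% into the stretch of the path in which the bonds change, the electronic energy at B3LYP-D3(BJ)/def2-SVP in the gas phase stands at 19.1 kcal/mol below the complex of the two partners; C9-C6 is 1.61 Å long (bond order 0.92), N8-C2 is 1.59 Å long (0.94).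

One question is still open on the board, the one about sequence. Along the path N8-C2 and C9-C6 change together.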